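`C[C@@:7]1(c2cccc(F)c2)[CH:1]=[CH:8][O:5]1>>C/[C:7](c1cccc(F)c1)=[CH:1]/[CH:8]=[O:5]`

`C[C@@:7]1(C(F)F)[CH:1]=[CH:8][O:5]1>>C/[C:7](C(F)F)=[CH:1]/[CH:8]=[O:5]`

The pair shown is made of two reactions of a single class: from left to right as drawn, a four-electron ring opening of a 2H-oxete each time.

The 3-fluorophenyl member and the difluoromethyl member share their ring, their methyl group and their bond changes. Each left-hand side is a small ring of four atoms, one oxygen and three carbons, with the methyl group on the one ring carbon that carries no hydrogen. Around that ring, O5 is bonded to C7 and to C8, C7 is bonded to C1, and a double bond joins C1 and C8. Each right-hand side is an open chain ending in an aldehyde, with C8 as the aldehyde carbon and O5 as its oxygen. The O5-C7 bond breaks. O5-C8 rises to a double bond, C1-C7 rises to a double bond, and C8-C1 drops to a single bond. The one group that is changed is the second substituent on C7: a 3-fluorophenyl ring in the 3-fluorophenyl member, a difluoromethyl group in the difluoromethyl member. It stands directly on an atom whose bonds change, on both sides of each reaction. The fluorine atoms stand further off, on the meta carbon of the phenyl ring in the 3-fluorophenyl member and on the group's own carbon in the difluoromethyl member.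

Reaction energies are ranked with their signs, the more negative being the lower, and not ranked at 1.0 kcal/mol or less apart; the level B3LYP-D3(BJ)/def2-SVP and electronic energy are common to the four reaction energies; either member's reaction energy is a difference between the reactant and the product, each at its lowest located minimum: right-hand side less left-hand side; reactants and products keep their gas-phase structures, and the solvent model is applied to these in a single-point calculation. The 3-fluorophenyl member's reaction energy in the gas phase amounts to -28.3 kcal/mol, the difluoromethyl member's to -24.9 kcal/mol: a difference of 3.4 kcal/mol, and the 3-fluorophenyl member lies lower. In a conductor-like polarizable continuum model of acetonitrile the reaction energy of the 3-fluorophenyl member is -30.3 kcal/mol and that of the difluoromethyl member -25.6 kcal/mol: the 3-fluorophenyl member is lower in reaction energy by 4.7 kcal/mol. Subtracting the 3-fluorophenyl member's reaction energy from the difluoromethyl member's gives the energy of a formal exchange: the difluoromethyl member's reaction forwards, the 3-fluorophenyl member's backwards. From the gas phase to the conductor-like model of acetonitrile, -2.0 kcal/mol is the shift of the 3-fluorophenyl member's reaction energy and -0.7 kcal/mol that of the difluoromethyl member's; the difference between the two changes by 1.3 kcal/mol, from +3.4 kcal/mol to +4.7 kcal/mol. In this class, where 368 pairs of 264 reactions are counted, 0.6 kcal/mol is the median size of a difference's change, 1.0 kcal/mol that of a reaction energy's shift; in eight pairs out of ten the change is 1.1 kcal/mol or less; a lower member is named in the gas phase in 303 pairs; in the conductor-like model of acetonitrile that member stays lower in 289, gives way in none, and the call is too close in 14; this pair was itself counted. In the case of one more pair from this class, the difference in the conductor-like model of acetonitrile can be put equal to the one in the gas phase, a rule that is off by 1.1 kcal/mol or less eight times out of ten; of the 303 ranked pairs the ranking survives in 289; one reaction energy alone shifts by 1.0 kcal/mol in the median, more than the 0.6 kcal/mol of a difference but short of double; the 1.1 kcal/mol reflects how the differences scatter, not how accurate the continuum model is. This pair: a change of 1.3 kcal/mol in the difference, outside the 1.1 kcal/mol that covers eight pairs in ten; in the gas phase as in the conductor-like model of acetonitrile, the lower reaction energy belongs to the 3-fluorophenyl member.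

How often such an estimate holds was counted on some computed cases of the class; for further cases it may hold less often.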